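In `C[S:3][O:8][CH2:4][C:2]#[C:9]c1cccc(C#N)c1>>C[S@:3](=[O:8])[C:9](c1cccc(C#N)c1)=[C:2]=[CH2:4]`, one bond has to be made, C9-S3, and one has to be broken, C4-O8. The step drawn here, read from left to right, is a [2,3]-sigmatropic rearrangement of a propargylic sulfenate to an allenyl sulfoxide. The reactant `C[S:3][O:8][CH2:4][C:2]#[C:9]c1cccc(C#N)c1` holds the reacting atoms as an open chain, running S3, O8, C4, C2, C9. S3 is a divalent sulfur that bears a methyl group and O8. O8 links S3 to the methylene carbon C4, and C4 is joined by a single bond to the alkyne carbon C2. C2 is joined by a triple bond to C9, the other alkyne carbon. C9 bears a benzene ring, and that six-membered ring carries a cyano group meta to the point of attachment. The drawn structures of reactant and product carry no formal charges. The new bond C9-S3 joins the two ends of the chain, while C4-O8, in its interior, is lost. At the saddle point, the five reacting atoms S3, O8, C4, C2 and C9 form a ring. Three further bonds differ between the two drawings: C2-C4 rises to a double bond, O8-S3 rises to a double bond, and C9-C2, a triple bond in the reactant, is a double bond in the product `[CH2:4]=[C:2]=[C:9](c1cccc(C#N)c1)[S@:3](C)=[O:8]`. In that product, S3 is the stereogenic sulfur of a sulfoxide, drawn with a defined configuration and bearing the methyl group, O8 and C9. C2 stands between two double bonds, C4 is a terminal methylene end, and C9 bears the benzene ring and S3. Both barriers are electronic energies in the gas phase, counted from the reactant at its lowest located minimum, on geometries from B3LYP-D3(BJ)/def2-SVP. 21.2 kcal/mol at B3LYP-D3(BJ)/def2-SVP, 15.8 kcal/mol at B3LYP-D3(BJ)/def2-TZVP: this step's barrier moves by -5.4 kcal/mol between the two. The class's own record, 42 steps computed alike: a median move of -5.3 kcal/mol, eight of ten from -6.0 kcal/mol to -4.3 kcal/mol: this step lies inside that span. The barrier at B3LYP-D3(BJ)/def2-SVP with the class's median added came within 1.0 kcal/mol of the barrier at B3LYP-D3(BJ)/def2-TZVP in eight of ten or more of these steps: allow for as much on a next step of the class. For this step the sum is 15.9 kcal/mol and the barrier at B3LYP-D3(BJ)/def2-TZVP 15.8 kcal/mol: 0.1 kcal/mol apart, within the allowance; without the median added the miss is 5.4 kcal/mol; this step is itself among the 42 steps counted.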